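I start with the bonds in `C[C:7](C)([S@@+:9](c1ccoc1)[CH2-:3])[CH3:1]>>c1cc([S:9][CH3:3])co1.C[C:7](C)=[CH2:1]`. H1-C3 has to form. H1-C1 and C7-S9 have to break. The step drawn here, read from left to right, is an alpha',beta elimination of a free sulfonium ylide over five centres, the ylide carbon taking the beta hydrogen, giving an alkene and a sulfide.

I read the left side atom by atom. S9 carries the positive charge and C3 the negative one, and C3 is bonded to S9. S9 also holds C7 and a five-membered ring with one oxygen. C7 bears two methyl groups and C1, and C1 bears H1. So H1 has to pass from C1 to C3. On the right, S9 keeps C3 and the ring, and C3 has become a methyl group. C1-C7 rises to a double bond.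

Now the geometries. The saddle point and the minima on both sides were optimised at B3LYP-D3(BJ)/def2-SVP. Every other level I use is a single point on those geometries.

Three things are open for me. How high is the barrier? What is the reaction energy? How far do these numbers differ from level to level?

I settle the terms now: the level is B3LYP-D3(BJ)/def2-SVP in the gas phase, the energies are given in electronic energy and a barrier is counted from the reactant at its lowest located minimum, unless something else is named. The calculation gives an 8.9 kcal/mol barrier above the reactant at its lowest located minimum, in electronic energy at B3LYP-D3(BJ)/def2-SVP in the gas phase. The step as a whole comes out with a reaction energy of -33.3 kcal/mol between the separate, relaxed molecules of the two sides, in electronic energy at B3LYP-D3(BJ)/def2-SVP in the gas phase.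

I change one thing at a time. The next level keeps the basis set and drops the dispersion term. Its single point comes to an 8.6 kcal/mol barrier above the reactant at its lowest located minimum, in electronic energy at B3LYP/def2-SVP//B3LYP-D3(BJ)/def2-SVP in the gas phase. I also note a reaction energy of -43.3 kcal/mol between the separate, relaxed molecules of the two sides, in electronic energy at B3LYP/def2-SVP//B3LYP-D3(BJ)/def2-SVP in the gas phase. What is the shift in the barrier between these two levels? At B3LYP-D3(BJ)/def2-SVP, in electronic energy, the D3(BJ) dispersion term moves the barrier, counted from the reactant at its lowest located minimum, by 0.3 kcal/mol: the two values count as about the same.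

Now the basis set changes as well. I read a 9.8 kcal/mol barrier above the reactant at its lowest located minimum, in electronic energy at B3LYP/6-31G(d)//B3LYP-D3(BJ)/def2-SVP in the gas phase from this single point. Beside it stands a reaction energy of -45.1 kcal/mol between the separate, relaxed molecules of the two sides, in electronic energy at B3LYP/6-31G(d)//B3LYP-D3(BJ)/def2-SVP in the gas phase. One shift is left to state, against the level of the geometries. With B3LYP-D3(BJ)/def2-SVP as the reference, B3LYP/6-31G(d)//B3LYP-D3(BJ)/def2-SVP moves the barrier, counted from the reactant at its lowest located minimum, by no more than 0.9 kcal/mol, in electronic energy in the gas phase: the two values count as about the same. Outside that comparison, ωB97M-V/def2-TZVP, which benchmarks usually find more accurate, gives this step a barrier of 18.8 kcal/mol on the same geometries. ωB97M-V/def2-TZVP also gives this step a reaction energy of -30.2 kcal/mol, though there it is not clearly the better level.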